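Bonds to be made and broken in `C[C:9](=O)[N:3](C)/[CH:6]=[N:2]/C1CCC1>>C[C:9](=O)[N:2](C1CCC1)/[CH:6]=[N:3]/C`: C9-N2 has to form and C9-N3 has to break. The step drawn here, read from left to right, is a 1,3-shift of an acyl group between the two nitrogens of an amidine.

Start with the reactant. C9 is a carbonyl carbon: it carries a doubly bonded oxygen and a methyl group, and its third bond goes to N3, so C9 is the carbon of an acetyl group. N3 has three single bonds, one to C9, one to a methyl group and one to C6. C6 links the two nitrogens and carries one hydrogen, with a single bond to N3 and a double bond to N2. N2 has two neighbours: C6, through that double bond, and one carbon of a cyclobutyl ring, a four-membered ring of carbons. N3, C6 and N2 make a chain of three atoms, and C9 is attached to one end of it. The reacting atoms are these four. The carbonyl oxygen, the methyl group on C9, the methyl group on N3 and the cyclobutyl ring stay out of the list of changing bonds. Reactant and product are isomers.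

In the product, C9-N2 is the new bond and C9-N3 is lost, so the acetyl group stands on the other end of the chain. C6-N2 drops to a single bond, and N2 now bears the acetyl group, the cyclobutyl ring and C6. N3-C6 rises to a double bond, and N3 now bears C6 and its methyl group. C6 keeps its hydrogen.

Barriers from the reactant at its lowest located minimum, in electronic energy, in the gas phase, on geometries optimised at B3LYP-D3(BJ)/def2-SVP. 41.3 kcal/mol at B3LYP/def2-SVP, 40.3 kcal/mol at B3LYP-D3(BJ)/def2-SVP: this step's barrier moves by -1.0 kcal/mol between the two. Eight of ten of the 68 steps of its class computed alike show a move between -1.0 kcal/mol and +0.8 kcal/mol, with a median of -0.2 kcal/mol: this step lies at the lower edge of that span. The class's median move, -0.2 kcal/mol, is small: what counts on a next step of this class computed alike is the allowance: the barrier at B3LYP/def2-SVP with the median added came within 1.0 kcal/mol of the barrier at B3LYP-D3(BJ)/def2-SVP in eight of ten or more of these steps. This step's own sum, 41.1 kcal/mol, misses its barrier at B3LYP-D3(BJ)/def2-SVP by 0.8 kcal/mol: within the allowance; without the median added the miss is 1.0 kcal/mol; this step is itself among the 68 steps counted.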